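Let us put the step on the board and read it slowly: `C[N+:3](=[CH2:4])[CH-:10][C:6](Br)=[C:5](C)[CH3:8]>>C[N:3]([CH3:4])/[CH:10]=[C:6](/Br)[C:5](C)=[CH2:8]`. N3 carries a methyl group and is bonded to two further carbons: the methylene end C4 and C10, which has one hydrogen. As drawn, N3 bears the formal positive charge and C10 the formal negative one. C10 is bonded to C6, the carbon with the bromine. C6 is double-bonded to C5, and C5 carries two methyl groups, one of which is C8. H8 sits on C8, and in the product it sits on C4.

So the drawing asks for one bond to form, H8-C4, and one to break, H8-C8. Around them the drawn bonds shift. C8-C5 rises to a double bond, and C5-C6 drops to a single bond. C6-C10 rises to a double bond, and N3-C4 drops to a single bond. The formal charges are gone on the right-hand side.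

The step drawn here, read from left to right, is a [1,6] shift of hydrogen from a methyl group, cis to the dipole on the far carbon of the vinyl group, to the methylene end of a vinyl azomethine ylide, giving an N-methyl-1-aminodiene.

What does it cost to carry H8 across to C4? And how far does that number differ from one level to another? We optimise the saddle point and the minima on both sides at B3LYP-D3(BJ)/def2-SVP in the gas phase, and every other level here is a single point on those structures.

What follows is electronic energy at B3LYP-D3(BJ)/def2-SVP in the gas phase, with each barrier counted from the reactant at its lowest located minimum, wherever nothing else is named. The calculation gives the passage of H8 a barrier of 5.2 kcal/mol above the reactant at its lowest located minimum, in electronic energy at B3LYP-D3(BJ)/def2-SVP in the gas phase. For the whole step, read from left to right, we write down a reaction energy that comes to -19.7 kcal/mol between the reactant and the product, each at its lowest located minimum, in electronic energy at B3LYP-D3(BJ)/def2-SVP in the gas phase.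

Now we leave the structures alone and change the level. What does M06-2X/6-31G(d) make of this saddle point? Here the step has a barrier of 6.2 kcal/mol above the reactant at its lowest located minimum, in electronic energy at M06-2X/6-31G(d)//B3LYP-D3(BJ)/def2-SVP in the gas phase. Its two ends stand apart by a reaction energy that comes to -23.2 kcal/mol between the reactant and the product, each at its lowest located minimum, in electronic energy at M06-2X/6-31G(d)//B3LYP-D3(BJ)/def2-SVP in the gas phase. In electronic energy in the gas phase, the change from B3LYP-D3(BJ)/def2-SVP to M06-2X/6-31G(d)//B3LYP-D3(BJ)/def2-SVP moves the barrier, counted from the reactant at its lowest located minimum, by 1.0 kcal/mol: the two values count as about the same.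

Next on the board is the basis set: what do we read at M06-2X/def2-TZVP? On the same geometries the step has a barrier of 8.4 kcal/mol above the reactant at its lowest located minimum, in electronic energy at M06-2X/def2-TZVP//B3LYP-D3(BJ)/def2-SVP in the gas phase. The two ends come with a reaction energy that comes to -21.6 kcal/mol between the reactant and the product, each at its lowest located minimum, in electronic energy at M06-2X/def2-TZVP//B3LYP-D3(BJ)/def2-SVP in the gas phase. In electronic energy in the gas phase, the change from B3LYP-D3(BJ)/def2-SVP to M06-2X/def2-TZVP//B3LYP-D3(BJ)/def2-SVP raises the barrier, counted from the reactant at its lowest located minimum, by 3.2 kcal/mol.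

One more functional remains, and what does ωB97M-V/def2-TZVP say? The calculation arrives at a barrier of 8.4 kcal/mol above the reactant at its lowest located minimum, in electronic energy at ωB97M-V/def2-TZVP//B3LYP-D3(BJ)/def2-SVP in the gas phase. For the two ends we note a reaction energy that comes to -23.1 kcal/mol between the reactant and the product, each at its lowest located minimum, in electronic energy at ωB97M-V/def2-TZVP//B3LYP-D3(BJ)/def2-SVP in the gas phase. In electronic energy in the gas phase, the change from B3LYP-D3(BJ)/def2-SVP to ωB97M-V/def2-TZVP//B3LYP-D3(BJ)/def2-SVP raises the barrier, counted from the reactant at its lowest located minimum, by 3.2 kcal/mol.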